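I start from the drawing, `CCO[C@@H:4]([CH:2]=[CH2:9])[O:8][C:6](C)=[CH2:5]`. C4 carries four different neighbours: an ethoxy group, a hydrogen, the vinyl carbon C2 and the oxygen O8. C2 is doubly bonded to the methylene end C9. On the other side of O8 sits C6, which bears a methyl group and a double bond to the methylene end C5. So I have an allyl piece and a vinyl piece joined through one oxygen.

Now the product, `CCO/[CH:4]=[CH:2]/[CH2:9][CH2:5][C:6](C)=[O:8]`. I go bond by bond. C5-C9 forms. O8-C4 breaks. C6-O8 rises to a double bond, and that gives the methyl ketone. C4-C2 rises to a double bond, and the ethoxy group now stands on an alkene carbon. C5-C6 drops to a single bond. C2-C9 drops to a single bond. One bond forms, one breaks, four change their order. I count the atoms involved: C4, C2, C9, C5, C6, O8. At the saddle point these reacting atoms make a ring of six atoms, and the calculation finds it in a boat shape.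

The step is clear. What is open is the energy. How high is the barrier at the level where the geometry was found? How far does the number differ at the other levels on those same optimised structures? I fix the convention before any number: the level is B3LYP-D3(BJ)/def2-SVP in the gas phase and the energies are given in electronic energy, unless something else is named; a barrier is counted from the reactant at its lowest located minimum.

For the geometry's own level, I get a barrier of 22.8 kcal/mol in electronic energy above the reactant at its lowest located minimum at B3LYP-D3(BJ)/def2-SVP in the gas phase. The two sides are linked by a -20.6 kcal/mol reaction energy in electronic energy between the separate, relaxed molecules of the two sides at B3LYP-D3(BJ)/def2-SVP in the gas phase.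

Next I keep the name of the functional and take the other basis sets. One single point yields a barrier of 24.9 kcal/mol in electronic energy above the reactant at its lowest located minimum at B3LYP/6-31G(d)//B3LYP-D3(BJ)/def2-SVP in the gas phase. As for the shift, set against B3LYP-D3(BJ)/def2-SVP, B3LYP/6-31G(d)//B3LYP-D3(BJ)/def2-SVP raises the barrier, counted from the reactant at its lowest located minimum, by 2.1 kcal/mol, both in electronic energy in the gas phase. Then comes a barrier of 22.1 kcal/mol in electronic energy above the reactant at its lowest located minimum at B3LYP-D3(BJ)/def2-TZVP//B3LYP-D3(BJ)/def2-SVP in the gas phase. Here, set against B3LYP-D3(BJ)/def2-SVP, B3LYP-D3(BJ)/def2-TZVP//B3LYP-D3(BJ)/def2-SVP moves the barrier, counted from the reactant at its lowest located minimum, by 0.7 kcal/mol, which counts as about the same, both in electronic energy in the gas phase.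

Now a different name with the geometry's basis set. The computed value is a barrier of 26.7 kcal/mol in electronic energy above the reactant at its lowest located minimum at PBE0-D3(BJ)/def2-SVP//B3LYP-D3(BJ)/def2-SVP in the gas phase. Against my starting number, set against B3LYP-D3(BJ)/def2-SVP, PBE0-D3(BJ)/def2-SVP//B3LYP-D3(BJ)/def2-SVP raises the barrier, counted from the reactant at its lowest located minimum, by 3.9 kcal/mol, both in electronic energy in the gas phase. The reaction energy at this level is a -22.1 kcal/mol reaction energy in electronic energy between the separate, relaxed molecules of the two sides at PBE0-D3(BJ)/def2-SVP//B3LYP-D3(BJ)/def2-SVP in the gas phase.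

One level is left. It puts the saddle point at a barrier of 31.2 kcal/mol in electronic energy above the reactant at its lowest located minimum at ωB97M-V/def2-TZVP//B3LYP-D3(BJ)/def2-SVP in the gas phase. For the shift, set against B3LYP-D3(BJ)/def2-SVP, ωB97M-V/def2-TZVP//B3LYP-D3(BJ)/def2-SVP raises the barrier, counted from the reactant at its lowest located minimum, by 8.4 kcal/mol, both in electronic energy in the gas phase. Across the step I note a -19.2 kcal/mol reaction energy in electronic energy between the separate, relaxed molecules of the two sides at ωB97M-V/def2-TZVP//B3LYP-D3(BJ)/def2-SVP in the gas phase.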